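Which four paths lead from `C=CC=O` and `C=COCC` to a six-membered ring, how high is the barrier of each, and what goes along with that barrier?

In `[CH2:8]=[CH:6][CH:3]=[O:2]`, the carbonyl oxygen O2 sits on C3, C3 is bonded to C6, and C6 is double-bonded to the methylene end C8. In `CCO[CH:5]=[CH2:7]`, the ethoxy group sits on C5, and C5 is double-bonded to the methylene end C7. The four-atom chain O2, C3, C6, C8 has two ends, O2 and C8, and the two-atom unit C5, C7 has two ends as well. Joining end to end closes a ring, and the ends can be paired in two ways.

In one pairing, C8-C7 forms and O2-C5 forms. The ethoxy group then stands on the ring carbon bonded to O2, as in `CCO[C@@H:5]1[CH2:7][CH2:8][CH:6]=[CH:3][O:2]1` on path 1 and `CCO[C@H:5]1[CH2:7][CH2:8][CH:6]=[CH:3][O:2]1` on path 2. These two drawings are mirror images, and each path gives both enantiomers. In the other pairing, C8-C5 forms and O2-C7 forms. The ethoxy group then stands on the ring carbon bonded to C8, as in `CCO[C@H]1CC=COC1` on paths 3 and 4. Written with labels, path 1 is `[CH2:8]=[CH:6][CH:3]=[O:2].CCO[CH:5]=[CH2:7]>>CCO[C@H:5]1[O:2][CH:3]=[CH:6][CH2:8][CH2:7]1` and path 3 is `[CH2:8]=[CH:6][CH:3]=[O:2].CCO[CH:5]=[CH2:7]>>CCO[C@H:5]1[CH2:8][CH:6]=[CH:3][O:2][CH2:7]1`. On every path, C6-C3 rises to a double bond, and C8-C6, C3-O2 and C7-C5 each drop to a single bond. Within each pairing the bonds are the same and the paths go by different names: path 1 is endo and path 2 exo, path 3 is endo and path 4 exo. On all four, the reacting atoms form a ring of six atoms at the transition state.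

Throughout, by bond order is meant the Wiberg bond order in the IAO basis, by charge the IAO charge, at B3LYP-D3(BJ)/def2-SVP. Three questions are open. How far have the two forming bonds come at each transition state? How high is each barrier? Which quantities go along with that barrier?

Take the endo path that brings C5 to O2: on average the two forming bonds stand at 34% of their change in bond order at the transition state of path 1, and at the transition state of path 1, O2-C5 is less advanced than C8-C7. Its exo partner runs in parallel: on average the two forming bonds stand at 34% of their change in bond order at the transition state of path 2, and C8-C7 is further along than O2-C5 at the transition state of path 2. In the calculation, the transition state of path 1 is early, and the transition state of path 2 is early. Now the endo path that brings C5 to C8: on average the two forming bonds stand at 43% of their change in bond order at the transition state of path 3, and the transition state of path 3 is central. In its exo partner, on average the two forming bonds stand at 45% of their change in bond order at the transition state of path 4, and the transition state of path 4 is central.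

Now the energies. Energies are given in electronic energy at ωB97M-V/def2-TZVP//B3LYP-D3(BJ)/def2-SVP in the gas phase, unless something else is named, and a barrier is counted from the separated molecules. In rising order of the barrier in electronic energy above the separated molecules at ωB97M-V/def2-TZVP//B3LYP-D3(BJ)/def2-SVP in the gas phase: path 1, 17.9 kcal/mol, and path 2, 18.6 kcal/mol, about the same; path 3, 31.7 kcal/mol; path 4, 33.8 kcal/mol. For the two paths that bring C5 to O2, the barrier in electronic energy above the separated molecules at ωB97M-V/def2-TZVP//B3LYP-D3(BJ)/def2-SVP in the gas phase of path 1 and that of path 2 lie 0.7 kcal/mol apart, which counts as about the same. As computed, path 1 and path 2 lie too close to name a winner. Across the two pairings, the barrier in electronic energy above the separated molecules at ωB97M-V/def2-TZVP//B3LYP-D3(BJ)/def2-SVP in the gas phase of path 1 lies 13.8 kcal/mol below that of path 3. Setting the exo path that brings C5 to C8 beside path 1, the barrier in electronic energy above the separated molecules at ωB97M-V/def2-TZVP//B3LYP-D3(BJ)/def2-SVP in the gas phase of path 4 lies 15.9 kcal/mol above that of path 1.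

In what do the transition states differ? O2 forms a new bond on every path. In rising order of the charge on O2 at the transition state: path 1, -0.51 e, and path 2, -0.50 e, about the same; path 3, -0.42 e, and path 4, -0.42 e, about the same. The two vinyl carbons of the enol ether carry charges of their own. Path 1 shows C5 with a charge of 0.15 e at the transition state of path 1 and C7 with a charge of -0.31 e. Path 2 shows C5 with a charge of 0.17 e at the transition state of path 2 and C7 with a charge of -0.32 e. Path 3 shows C5 with a charge of 0.06 e at the transition state of path 3 and C7 with a charge of -0.21 e. Path 4 shows C5 with a charge of 0.05 e at the transition state of path 4 and C7 with a charge of -0.19 e.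

The evenness of the two forming bonds comes next. In rising order of the synchronicity at the transition state: path 1, 0.47, and path 2, 0.52, about the same; path 3, 0.85; path 4, 0.92. The products have an energy of their own as well. In rising order of the reaction energy in electronic energy between the separate, relaxed molecules of the two sides at ωB97M-V/def2-TZVP//B3LYP-D3(BJ)/def2-SVP in the gas phase: path 1, -33.7 kcal/mol, and path 2, -33.7 kcal/mol, about the same; path 3, -26.6 kcal/mol, and path 4, -26.6 kcal/mol, about the same.

Does the share of change made by the two forming bonds go along with the barrier here? Among the four paths, in every pair that differs in both, the lower barrier in electronic energy above the separated molecules at ωB97M-V/def2-TZVP//B3LYP-D3(BJ)/def2-SVP in the gas phase goes with the smaller mean share of their change in bond order that the two forming bonds have made at the transition state; in one further pair the barrier differs though that share does not.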